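The bonds to be made and broken in `CCO[C:6]1=[CH:5][C@@H:8]([Si:9](C)(C)C)[CH:1]=[CH:2]1>>CCO[C:6]1=[CH:2][C@H:1]([Si:9](C)(C)C)[CH:8]=[CH:5]1` are two: Si9-C1 forms and Si9-C8 breaks. As drawn, from left to right, this step is a [1,5]-sigmatropic shift of a silyl group around a cyclopentadiene ring. The reactant is a five-membered carbon ring that runs C6, C5, C8, C1, C2 and back to C6. C8 is its one saturated ring atom: it bears a hydrogen and, through Si9, a trimethylsilyl group. The three methyl groups on Si9 take no part in any bond change. C6-C5 and C1-C2 are the two ring double bonds, and C2-C6 is the single bond that links them. C6 carries an ethoxy group through its oxygen and has no hydrogen, while C5, C1 and C2 each carry one hydrogen. C8 and C1 are direct neighbours in the ring, so the silyl group passes from one ring carbon to the adjacent one. Four ring bonds change their drawn order: C8-C5 rises to a double bond and C2-C6 rises to a double bond, while C1-C2 drops to a single bond and C6-C5 drops to a single bond. In the product, C1 is the saturated ring atom, bearing a hydrogen and the trimethylsilyl group, and C8 is a doubly bonded ring carbon with one hydrogen. Read without labels, the two structures have the same connectivity, and their one difference is the chirality mark at the silicon-bearing carbon: the product, as drawn, is the mirror image of the reactant. Both barriers are electronic energies in the gas phase, counted from the reactant at its lowest located minimum, on geometries from B3LYP-D3(BJ)/def2-SVP. +0.6 kcal/mol: by so much this step's barrier moves from B3LYP-D3(BJ)/def2-SVP, 17.8 kcal/mol, to B3LYP-D3(BJ)/def2-TZVP, 18.4 kcal/mol. That move has a median of -0.1 kcal/mol in its class (212 steps computed alike) and runs from -0.5 kcal/mol to +0.3 kcal/mol in eight of ten: this step lies over the upper end of that span. The class's median move, -0.1 kcal/mol, is small: what counts on a next step of this class computed alike is the allowance: the barrier at B3LYP-D3(BJ)/def2-SVP with the median added came within 0.4 kcal/mol of the barrier at B3LYP-D3(BJ)/def2-TZVP in eight of ten or more of these steps. For this step the sum did not come within the allowance: 17.7 kcal/mol, 0.7 kcal/mol from its barrier at B3LYP-D3(BJ)/def2-TZVP.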